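`C[C:8]1(C)[C:3](=O)[O:6][C@H:5]1c1cccc(C(F)(F)F)c1`

Start with the bonds that have to break, C8-C3 and C5-O6, and find them in `C[C:8]1(C)[C:3](=O)[O:6][C@H:5]1c1cccc(C(F)(F)F)c1>>C[C:8](C)=[CH:5]c1cccc(C(F)(F)F)c1.O=[C:3]=[O:6]`. As drawn, from left to right, this step is a loss of carbon dioxide from a beta-lactone ([2+2] cycloreversion to an alkene). What is the molecule on the left? It is built around a four-membered ring of three carbons and one oxygen. Inside that ring, C3 is joined to C8 and to O6, O6 is joined to C5, and C5 is joined to C8. You will see that C8-C3 and C5-O6 share no atom. What sits on each of these ring atoms? C8 carries two methyl groups. C3 carries a double-bonded oxygen that has no label. C5 carries one hydrogen and an aryl ring, and the drawing gives this atom a defined configuration. That aryl ring bears a trifluoromethyl group in the meta position relative to C5. O6 carries nothing beyond its two ring bonds. And what stands on the right? There are two molecules. One is the alkene, with C8 and its two methyl groups at one end of the double bond and C5 with its hydrogen and aryl ring at the other. The other is carbon dioxide, made up of C3, O6 and the unlabelled oxygen. Which bonds are new on the product side? No pair of atoms is joined there that was unjoined on the left. C8-C5 rises to a double bond, and O6-C3 rises to a double bond. The product drawing carries no configuration mark at C5. The geometries come from B3LYP-D3(BJ)/def2-SVP and stay the same at both levels; the energies are electronic, in the gas phase; by reaction energy is meant the difference between the separate, relaxed molecules of the two sides. At B3LYP-D3(BJ)/def2-SVP this step's reaction energy is -10.7 kcal/mol; at ωB97M-V/def2-TZVP it is -9.2 kcal/mol; the shift is +1.5 kcal/mol. Over 172 counted steps of this class, the median shift is +1.2 kcal/mol and eight of ten fall between +0.3 kcal/mol and +1.7 kcal/mol; among those counted, this step lies inside that span. On a further step of the class, the class's rule gives that step's reaction energy at ωB97M-V/def2-TZVP as the one at B3LYP-D3(BJ)/def2-SVP plus 1.2 kcal/mol; 0.9 kcal/mol is the margin, as far as that span reaches from the median; the margin is on the shift between the two levels alone, not on how accurate either level is; in this class the margin exceeds half of the median shift (0.9 kcal/mol against 1.2 kcal/mol): eight of ten counted steps shift the same way, by anything from +0.3 kcal/mol to +1.7 kcal/mol, so the rule gives the direction rather than the size. Applied to this step, the rule turns -10.7 kcal/mol into -9.5 kcal/mol (plus 1.2 kcal/mol), against -9.2 kcal/mol at ωB97M-V/def2-TZVP; the difference, 0.3 kcal/mol, is inside the margin; if the 1.2 kcal/mol is left out, the gap comes to 1.5 kcal/mol.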